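Take a look at the two molecules and at what sits on their reacting atoms: `C[N+:8](=[CH2:9])[N-:3]C(=O)C(F)(F)F.CN(C)[CH:2]=[CH2:1]>>CN(C)[C@H:2]1[CH2:9][N:8](C)[N:3](C(=O)C(F)(F)F)[CH2:1]1`. The step drawn here, read from left to right, is a 1,3-dipolar cycloaddition of an azomethine imine to an alkene. Which atoms make up the dipole? You read three of them in a row: C9, N8 and N3. C9 is a methylene end, joined by a double bond to N8. N8 carries the formal positive charge and a methyl group, and a single bond joins it to N3. N3 carries the formal negative charge and a trifluoroacetyl group, whose carbonyl carbon is bonded directly to N3; the three fluorines stand on the neighbouring carbon. And the alkene? Its two carbons are C1 and C2. C1 is a methylene end with no substituent. C2 bears one hydrogen and a dimethylamino group, attached through its nitrogen. Which bonds have to change? You join the two ends of the dipole to the two carbons of the alkene, methylene end to the carbon with the amino group. C9-C2 forms, and N3-C1 forms, in the same step. C9-N8 drops to a single bond, and C2-C1 drops to a single bond. What is new in the product? It is a neutral five-membered ring of three carbons and two adjacent nitrogens. C2 is now a ring carbon and a stereocentre, drawn with a defined configuration, and C9 and C1 are ring methylene groups. Counted from the separated molecules: electronic energies, gas phase, geometries from B3LYP-D3(BJ)/def2-SVP throughout. 11.6 kcal/mol at B3LYP-D3(BJ)/def2-SVP, 17.1 kcal/mol at B3LYP-D3(BJ)/def2-TZVP: this step's barrier moves by +5.5 kcal/mol between the two. For that change the class's median is +4.2 kcal/mol over 97 steps computed alike; eight of ten lie between +3.5 kcal/mol and +5.0 kcal/mol; this step lies over the upper end of that span. Take the barrier at B3LYP-D3(BJ)/def2-SVP of a next step computed alike and add the median of its class; the barrier at B3LYP-D3(BJ)/def2-TZVP should lie within 0.8 kcal/mol of that: the sum lay that near in eight of ten or more of the steps counted. Left as it stands, this step's 11.6 kcal/mol at B3LYP-D3(BJ)/def2-SVP lies 5.5 kcal/mol from its barrier at B3LYP-D3(BJ)/def2-TZVP; adding the median gives 15.8 kcal/mol and leaves 1.3 kcal/mol: outside the allowance. The 97 steps counted do not include this step.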